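In `C=CC[N+:6](=[CH2:3])[O-:4].C[C:5](C=O)=[CH2:8]>>C=CC[N:6]1[CH2:3][C@:5](C)(C=O)[CH2:8][O:4]1`, the bonds to be made are C3-C5 and O4-C8, while C3-N6 and C5-C8 each drop to a single bond. The step drawn here, read from left to right, is a 1,3-dipolar cycloaddition of a nitrone to an alkene. The nitrone `C=CC[N+:6](=[CH2:3])[O-:4]` has C3 as a methylene carbon double-bonded to N6. N6 bears the formal positive charge and carries an allyl group as well as O4, which bears the formal negative charge. The alkene `[CH2:8]=[C:5](C)C=O` has C8 as its methylene end, and its other double-bonded carbon, C5, carries a methyl group and a formyl group. The new bond at C5 therefore ties the methylene carbon of the nitrone to the substituted alkene carbon, and the new bond at O4 ties the oxygen of the nitrone to the methylene end of the alkene. The product `C=CC[N:6]1[CH2:3][C@:5](C)(C=O)[CH2:8][O:4]1` is a neutral isoxazolidine, a saturated five-membered ring of N6, C3, C5, C8 and O4, in which N6 and O4 are directly bonded. The allyl group stands on the ring nitrogen, N6. C5 is a stereocentre, drawn with one configuration. Both levels are run on one set of geometries, from B3LYP-D3(BJ)/def2-SVP; each reaction energy is taken between the separate, relaxed molecules of the two sides; electronic energies in the gas phase are used throughout. From M06-2X/def2-TZVP to ωB97M-V/def2-TZVP this step's reaction energy goes from -28.8 kcal/mol to -29.9 kcal/mol; that is a shift of -1.1 kcal/mol. For this class (482 counted steps), the shift has its median at -1.6 kcal/mol; -2.5 kcal/mol to -0.8 kcal/mol holds eight of ten; this step is among those counted and lies inside that span. For a further step of this class, the estimate of the reaction energy at ωB97M-V/def2-TZVP is the value at M06-2X/def2-TZVP less 1.6 kcal/mol, usually to within 0.9 kcal/mol, as far as that span reaches from the median; that margin is on the change of level alone. This step by the rule: -28.8 kcal/mol less 1.6 kcal/mol comes to -30.4 kcal/mol, against -29.9 kcal/mol at ωB97M-V/def2-TZVP; the two values lie 0.5 kcal/mol apart, inside the margin.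

How often such an estimate holds was counted on some computed cases of the class; for further cases it may hold less often.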